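`CC(=O)OC[C:8]([C:7](C)(C)[B:9](C)C)=[O:2]`

Let us look at what sits around the reacting atoms. C7 is a quaternary carbon: it carries two methyl groups, a dimethylboryl group through B9, and the carbonyl carbon C8. C8 holds the carbonyl oxygen O2 and an acetoxymethyl group. Written out, the step is `CC(=O)OC[C:8]([C:7](C)(C)[B:9](C)C)=[O:2]>>CC(=O)OC[C:8](=[C:7](C)C)[O:2][B:9](C)C`.

As drawn, from left to right, this step is a 1,3-shift of boron from carbon to oxygen in an alpha-boryl ketone.

Reading the two sides of the drawing, we see that B9-O2 forms and B9-C7 breaks, while C7-C8 rises to a double bond and C8-O2 drops to a single bond. How hard should that be? The forecaster pictured B9 bridging C7 and O2 in a tight arrangement. It reasoned that the empty orbital on boron would accept a lone pair of O2 as the electrons of the departing bond flowed toward the new carbon-carbon double bond. The forecaster assumed that no charge separation would be needed, and that should ease the climb. For the overall balance, the forecaster expected the boron-oxygen bond to be stronger than the boron-carbon bond it replaced. It reasoned that giving up the carbonyl double bond would cost energy, but it concluded that the reaction should still run clearly downhill.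

Before any energy goes on the board: the level is ωB97M-V/def2-TZVP//B3LYP-D3(BJ)/def2-SVP in the gas phase, the energies are given in electronic energy and a barrier is counted from the reactant at its lowest located minimum, unless something else is named. Our starting figure is a barrier that comes to 14.1 kcal/mol in electronic energy above the reactant at its lowest located minimum at ωB97M-V/def2-TZVP//B3LYP-D3(BJ)/def2-SVP in the gas phase. The blind forecast of 12.0 kcal/mol for the barrier in electronic energy above the reactant at its lowest located minimum at ωB97M-V/def2-TZVP//B3LYP-D3(BJ)/def2-SVP in the gas phase proved 2.1 kcal/mol too low.

Now we walk through the kinds of energy. Zero-point energy takes us to a barrier that comes to 13.7 kcal/mol in electronic energy with zero-point energy above the reactant at its lowest located minimum at ωB97M-V/def2-TZVP//B3LYP-D3(BJ)/def2-SVP in the gas phase. Enthalpy brings a barrier that comes to 13.2 kcal/mol in enthalpy above the reactant at its lowest located minimum at ωB97M-V/def2-TZVP//B3LYP-D3(BJ)/def2-SVP in the gas phase. The free energy of activation is the difference in free energy between the transition state and the reactant, the quantity that enters the rate constant. The harmonic treatment gives a barrier that comes to 14.5 kcal/mol in free energy (harmonic, 1 atm) above the reactant at its lowest located minimum at ωB97M-V/def2-TZVP//B3LYP-D3(BJ)/def2-SVP in the gas phase. Treating the low modes separately, we write a barrier that comes to 14.2 kcal/mol in free energy (low modes after Grimme, 1 atm) above the reactant at its lowest located minimum at ωB97M-V/def2-TZVP//B3LYP-D3(BJ)/def2-SVP in the gas phase. The standard state is our last entry, with a barrier that comes to 14.5 kcal/mol in free energy (harmonic, 1 M) above the reactant at its lowest located minimum at ωB97M-V/def2-TZVP//B3LYP-D3(BJ)/def2-SVP in the gas phase and a barrier that comes to 14.2 kcal/mol in free energy (low modes after Grimme, 1 M) above the reactant at its lowest located minimum at ωB97M-V/def2-TZVP//B3LYP-D3(BJ)/def2-SVP in the gas phase.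

What about the starting point of the count? The path begins at a minimum of its own, and from there we have a barrier that comes to 11.2 kcal/mol in electronic energy above the minimum at the reactant end of the path at ωB97M-V/def2-TZVP//B3LYP-D3(BJ)/def2-SVP in the gas phase.

Where does the step lead? We arrive at a reaction energy that comes to -21.1 kcal/mol in electronic energy between the reactant and the product, each at its lowest located minimum at ωB97M-V/def2-TZVP//B3LYP-D3(BJ)/def2-SVP in the gas phase. On the energy of the whole step, the blind forecast of -22.0 kcal/mol for the reaction energy in electronic energy between the reactant and the product, each at its lowest located minimum at ωB97M-V/def2-TZVP//B3LYP-D3(BJ)/def2-SVP in the gas phase proved 0.9 kcal/mol too low, which counts as a hit. The path spans a reaction energy that comes to -22.8 kcal/mol in electronic energy between the minima at the two ends of the path at ωB97M-V/def2-TZVP//B3LYP-D3(BJ)/def2-SVP in the gas phase. We also note a reaction energy that comes to -25.0 kcal/mol in electronic energy between the minima at the two ends of the path at B3LYP-D3(BJ)/def2-SVP in the gas phase.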